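`C[C:9](C)=[C:1]=O.C[C:6]#[C:4]Br`

The question is how high the barrier is for adding a ketene to the triple bond of an alkyne when the group on C4 is varied across five members, and which other computed quantity changes along with it.

Every member starts from the same ketene, `C[C:9](C)=[C:1]=O`, in which C9 bears two methyl groups and C1 bears the oxygen. The alkyne always carries a methyl group on C6, and the varied group stands on C4, directly on a reacting atom. For the bromo member the whole change is drawn as `C[C:9](C)=[C:1]=O.C[C:6]#[C:4]Br>>C[C:9]1(C)[C:1](=O)[C:4](Br)=[C:6]1C`. Two bonds form in every member, C9-C6 and C1-C4. C9-C1 drops to a single bond. C4-C6 is a triple bond as drawn in the alkyne and a double bond as drawn in the product. The product `C[C:6]1=[C:4](Br)[C:1](=O)[C:9]1(C)C` contains a ring of four carbon atoms with a ketone group in it. There the varied group stands on C4, joined to the carbonyl carbon C1, while the methyl group stays on C6.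

The bromo member, `C[C:6]#[C:4]Br`, has a halogen atom on C4. The 2-furyl member, `C[C:6]#[C:4]c1ccco1`, joins C4 to a five-membered ring through the ring carbon bonded to the ring oxygen. In the cyano member, `C[C:6]#[C:4]C#N`, C4 bears a carbon triply bonded to nitrogen, and in the difluoromethyl member, `C[C:6]#[C:4]C(F)F`, it bears a carbon with two fluorine atoms and one hydrogen. The 3-furyl member, `C[C:6]#[C:4]c1ccoc1`, has the same five-membered ring, attached through a ring carbon that has no bond to the ring oxygen. Four members join C4 to a carbon atom, one joins it to bromine, and the two furyl members differ only in the point of attachment.

The forecaster reasoned that C4 of the alkyne would attack C1 of the ketene, and that the barrier would depend on how willingly the alkyne would give up electron density at C4. It expected the lowest barriers from the two furyl groups because their electron-rich rings should conjugate with the triple bond. The forecaster thought that the 2-furyl group would donate better than the 3-furyl group. The forecaster judged that bromine would come next, with its inductive pull partly repaid by its lone pairs. The difluoromethyl group should withdraw through its two fluorines with nothing given back, and its barrier should stand above that of the bromo member. The forecaster expected that the cyano group would withdraw most strongly and would give the highest barrier.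

For the energies that come next, the level is ωB97M-V/def2-TZVP//B3LYP-D3(BJ)/def2-SVP in the gas phase and the energies are given in electronic energy, unless something else is named; a barrier is counted from the complex of the two partners. The blind forecast that the barriers would rise in the order the 2-furyl member, the 3-furyl member, the bromo member, the difluoromethyl member and the cyano member holds as far as the calculation tells them apart: in rising order of the barrier in electronic energy above the complex of the two partners at ωB97M-V/def2-TZVP//B3LYP-D3(BJ)/def2-SVP in the gas phase: the difluoromethyl member, 28.5 kcal/mol, and the 3-furyl member, 28.9 kcal/mol, and the bromo member, 29.0 kcal/mol, and the 2-furyl member, 29.3 kcal/mol, about the same; the cyano member, 35.5 kcal/mol. The five members span a range of 7.0 kcal/mol between the lowest and the highest value of the barrier in electronic energy above the complex of the two partners at ωB97M-V/def2-TZVP//B3LYP-D3(BJ)/def2-SVP in the gas phase in the series.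

Which other quantity changes from member to member along with the barrier? The reaction energy is the one to ask about next. For the ring closure the calculation assigns a reaction energy of -48.6 kcal/mol in electronic energy between the minima at the two ends of the path at ωB97M-V/def2-TZVP//B3LYP-D3(BJ)/def2-SVP in the gas phase for the bromo member. Beside it stands a reaction energy of -43.6 kcal/mol in electronic energy between the minima at the two ends of the path at ωB97M-V/def2-TZVP//B3LYP-D3(BJ)/def2-SVP in the gas phase for the 2-furyl member. Next comes a reaction energy of -41.2 kcal/mol in electronic energy between the minima at the two ends of the path at ωB97M-V/def2-TZVP//B3LYP-D3(BJ)/def2-SVP in the gas phase for the cyano member. Then there is a reaction energy of -42.9 kcal/mol in electronic energy between the minima at the two ends of the path at ωB97M-V/def2-TZVP//B3LYP-D3(BJ)/def2-SVP in the gas phase for the difluoromethyl member. The five are complete with a reaction energy of -42.4 kcal/mol in electronic energy between the minima at the two ends of the path at ωB97M-V/def2-TZVP//B3LYP-D3(BJ)/def2-SVP in the gas phase for the 3-furyl member.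

Now the transition state itself, and how evenly its two forming bonds change. Here by bond order is meant the Wiberg bond order in the IAO basis, at B3LYP-D3(BJ)/def2-SVP. The transition state is early in all five members. Evenness has a number of its own: in rising order of the synchronicity at the transition state: the bromo member, 0.43, and the 2-furyl member, 0.44, and the difluoromethyl member, 0.44, and the 3-furyl member, 0.45, about the same; the cyano member, 0.54.

Bond by bond, C9-C6 has made 13% of its change in bond order at the transition state of the bromo member, and C1-C4 has made 46% of its change in bond order. On average the two forming bonds stand at 29% of their change in bond order. Moving to the cyano group, C9-C6 has made 20% of its change in bond order at the transition state of the cyano member, and C1-C4 has made 53% of its change in bond order. On average the two forming bonds stand at 37% of their change in bond order.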